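Question: which bonds change when this one molecule rearranges, and what does each reacting atom carry at either end of the step? In `[H]/N=[C:9](\C)[C:7](=C)[CH:6]=[O:3]>>[H]/N=[C:9](\C)[O:3][CH:6]=[C:7]=C`, C9-O3 forms. C9-C7 breaks in the same step. This step is classed by the bonds that change in it: a carbon-oxygen bond forms, a carbon-carbon bond breaks, a carbon-carbon single bond becomes a double bond and a carbon-oxygen double bond becomes a single bond; the other members are steps that start from one molecule, taken from two public data sets and computed anew, that share this pattern. For the class it counts which bonds change and which of them share an atom, nothing else in the molecule; no member has more than 10 non-hydrogen atoms. The reactant `[H]/N=[C:9](\C)[C:7](=C)[CH:6]=[O:3]` holds an imine and an aldehyde on one open carbon chain. C9 is the imine carbon: it carries a double bond to a nitrogen that bears one hydrogen, a methyl group, and the single bond to C7. C7 bears no hydrogen: besides C9 it holds a terminal methylene group through a double bond, and it is joined to C6 by a single bond. C6 is the aldehyde carbon, with one hydrogen and a double bond to O3. O3 bears nothing else, and the chain places it three bonds from C9. At the saddle point C9, C7, C6 and O3 form a ring of four atoms. In the same step C7-C6 rises to a double bond and C6-O3 drops to a single bond. In the product `[H]/N=[C:9](\C)[O:3][CH:6]=[C:7]=C`, O3 bridges C9 and C6, C9 bears O3 in the place of C7, and C7 is the centre of an allene, with double bonds to C6 and to the methylene carbon. The two barriers told here count from the minimum at the reactant end of the path; in this class one molecule passes through the saddle point; all at B3LYP-D3(BJ)/def2-SVP, geometries and harmonic frequencies too, as an ideal gas at 298.15 K and 1 atm. To the electronic barrier are added the changes in zero-point energy and thermal enthalpy and the entropy term, which is minus the temperature times the change in entropy. In free energy the barrier of this step reads 75.4 kcal/mol, in electronic energy 77.7 kcal/mol: they differ by the correction, -2.3 kcal/mol. 244 steps of the class are counted: their median correction is -1.8 kcal/mol, and four of five run from -3.2 kcal/mol to -0.4 kcal/mol; this step's correction lies inside that range. On a further step of the class take 1.8 kcal/mol off the electronic barrier and keep a margin of 1.4 kcal/mol: that held in at least four of five counted steps. For this step the median correction gives 75.9 kcal/mol, the computed barrier 75.4 kcal/mol: a gap of 0.5 kcal/mol, inside the margin.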